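What did the forecaster have to work with? Only the drawn structures, the list of bonds that change, and the method and medium of the calculation. It had no geometry of the saddle point and no energy. The reactant is `C[C:3]1(C)[CH2:8][C:5](O)(O)[NH:7]1`, a four-membered ring made of C3, N7, C5 and C8. C3 carries two methyl groups, C5 carries two hydroxyl groups, N7 bears one hydrogen and C8 is a methylene group. The products are `[CH2:8]=[C:5](O)O` and `C[C:3](C)=[NH:7]`. Between these pictures C3-C8 breaks and C5-N7 breaks. C5-C8 rises to a double bond and C3-N7 rises to a double bond. The reacting atoms at the saddle point make a ring of four.

What has to be known about such a step? How high the barrier is, how long each breaking bond is at the saddle point, and where the saddle point stands between the two sides.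

The forecaster reasoned that a four-centred fragmentation should be costly because the orbitals would overlap poorly in that geometry. It reasoned that the hydroxyl lone pairs could stabilise positive character at C5 and that N7 could take up negative character in return. The forecaster thought that the methyl groups and the nitrogen lone pair would likewise help positive character at C3. It expected these polar contributions to bring the barrier below that of a plain hydrocarbon ring. The forecaster argued that both bonds would still have to be stretched before either double bond could appear, and it expected no help for charge separation from the gas phase. For the lengths it guessed that C5-N7 would be the more stretched of the two bonds and that C3-C8 would stay the shorter one. The forecaster judged that the saddle point should be central between the two sides.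

Now the geometry. The calculation gives 1.89 Å for C3-C8 and 2.28 Å for C5-N7 at the transition state. What do bond orders and charges mean in this text? Here the charges are IAO charges and the bond orders are of Wiberg's kind, in the IAO basis, at B3LYP-D3(BJ)/def2-SVP on the data set's geometries. The calculation gives a C3-C8 bond order of 0.54 at the transition state and a C5-N7 bond order of 0.18. The two bonds that become double show a C5-C8 bond order of 1.11 and a C3-N7 bond order of 1.26. On how far each breaking bond has come: C3-C8 has made 45% of its change in bond order, and C5-N7 has made 82% of its change in bond order. How is the charge spread over the ring? The calculation finds a charge of 0.59 e on C5 and a charge of -0.76 e on N7. On the other two ring atoms it finds a charge of 0.25 e on C3 and a charge of -0.47 e on C8.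

Before any energy, the convention has to be fixed: what follows is electronic energy at B3LYP-D3/TZVP in the gas phase wherever nothing else is named, with each barrier counted from the reactant as the data set optimised it on its own. The energies are the RGD1 data set's own, at B3LYP-D3/TZVP; the set assigned the saddle point to this reaction with a trained classifier and reports no path followed from it at a DFT level; bond orders and charges are ours, at B3LYP-D3(BJ)/def2-SVP on the data set's geometries. How high is the climb? The calculation gives a 62.5 kcal/mol barrier in electronic energy at B3LYP-D3/TZVP in the gas phase (above the reactant as the data set optimised it on its own). Where do the products stand? The calculation gives a reaction energy of 20.0 kcal/mol in electronic energy at B3LYP-D3/TZVP in the gas phase (between the molecules of the two sides, each as the data set optimised it on its own). For the way back it gives a reverse barrier of 42.4 kcal/mol in electronic energy at B3LYP-D3/TZVP in the gas phase (above the separate products, each as the data set optimised it on its own).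

That leaves the four items to be checked one by one. On the carbon-carbon bond: the blind forecast of 1.98 Å for C3-C8 at the transition state came out 0.09 Å too long, which counts as a hit. On the carbon-nitrogen bond: the forecast of 2.20 Å for C5-N7 came out 0.08 Å too short, which counts as a hit. On the height: the blind forecast of 48.0 kcal/mol for the barrier in electronic energy at B3LYP-D3/TZVP in the gas phase (above the reactant as the data set optimised it on its own) came out 14.5 kcal/mol too low. On the place of the saddle point: the blind forecast that the transition state would be central does not hold: this is a late transition state.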